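The question is which bonds change in `CC(=O)[C:7]#[N+:2][O-:1].C/[CH:3]=[CH:8]/C#N>>CC(=O)[C:7]1=[N:2][O:1][C@H:8](C#N)[C@H:3]1C` and how high the barrier of this step is. The acetyl group sits directly on C7, the carbon end of the nitrile oxide `CC(=O)[C:7]#[N+:2][O-:1]`, while a methyl group sits on C3 and a cyano group on C8 of the alkene `C/[CH:3]=[CH:8]/C#N`. As drawn, C7 is triply bonded to N2, N2 bears a positive formal charge, and O1, singly bonded to N2, bears a negative one. The chain C7, N2, O1 has two ends, C7 and O1, and each can take up a new bond. The alkene offers two carbons, C3 and C8, joined by a double bond, with the methyl and cyano groups drawn trans across it.

The product `CC(=O)[C:7]1=[N:2][O:1][C@H:8](C#N)[C@H:3]1C` shows how the ends pair up. C7-C3 forms and O1-C8 forms. The carbon bearing the acetyl group is now bonded to the carbon bearing the methyl group, and the oxygen is bonded to the carbon bearing the cyano group. C7-N2 drops to a double bond and C3-C8 drops to a single bond, while N2-O1 is drawn as a single bond on both sides. Both formal charges are gone in the product, whose new ring as drawn holds five atoms: C7, N2, O1, C8 and C3. Each of C3 and C8 now carries a hydrogen, its own substituent and two ring neighbours, and both are drawn as stereocentres. At the saddle point the reacting atoms form a ring of five atoms.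

No structure was relaxed in a solvent: each number there rests on single points at the gas-phase geometries and is set against the gas phase; energies are electronic, at B3LYP-D3(BJ)/def2-SVP, the barrier counted from the complex of the two partners; 0.5 kcal/mol or less counts as about the same. The calculation finds a barrier of 15.7 kcal/mol in the gas phase. In acetonitrile the conductor-like model lowers the barrier by 2.4 kcal/mol and SMD lowers it by 2.2 kcal/mol. The acetyl group stays on C7 from reactant to product. In toluene the conductor-like model lowers the barrier by 1.2 kcal/mol and SMD lowers it by 0.4 kcal/mol: the second counts as about the same as in the gas phase. The cyano group stays on C8 and its triple bond is drawn unchanged. In the conductor-like model the barrier comes out 1.2 kcal/mol lower in acetonitrile than in toluene. Charges are IAO charges. The labelled atoms are O1, N2 and C7 of the nitrile oxide and C3 and C8 of the alkene: at them C7-C3 and O1-C8 form, C7-N2 drops to a double bond and C3-C8 drops to a single bond. The labelled atoms bear 0.20 e less charge, whatever its sign, at the transition state than at the reactant end of the path. Of every 100 steps computed alike whose labelled atoms bear over 0.10 e less charge, signs aside, at the transition state, acetonitrile in the conductor-like model lowers the barrier in 31, leaves it about the same in 36 and raises it in 33: this step is one of the 31 with the lower barrier; in SMD acetonitrile lowers this step's barrier.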